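The groups at the reacting atoms can be read straight off the reaction as drawn: `[CH:3]#[N+:5][NH-:4].CO[C@H](C)[CH:8]=[O:1]>>CO[C@H](C)[C@@H:8]1[NH:4][N:5]=[CH:3][O:1]1`. The step drawn here, read from left to right, is a 1,3-dipolar cycloaddition of a nitrile imine to a carbonyl group.

The nitrile imine `[CH:3]#[N+:5][NH-:4]` is a chain of three heavy atoms, C3, N5 and N4, and it carries nothing beyond hydrogen: one hydrogen on C3, one on N4, none on N5. N5 bears a formal positive charge and N4 a formal negative charge, and C3 is joined to N5 by a triple bond as drawn. The carbonyl compound `CO[C@H](C)[CH:8]=[O:1]` is an aldehyde. Its carbonyl carbon C8 holds one hydrogen and is double-bonded to O1, which has no other neighbour. The remaining substituent on C8 is a stereocentre that carries a methoxy group, a methyl group and a hydrogen. This centre stands next to the reacting atoms and is drawn with a defined configuration on both sides of the arrow; none of its bonds changes in the step.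

Two bonds form between the molecules: C3-O1 joins the carbon end of the nitrile imine to the carbonyl oxygen, and N4-C8 joins its nitrogen end to the carbonyl carbon. O1-C8 drops to a single bond. C3-N5, triple in the drawn nitrile imine, is a double bond in the product. N5-N4 is drawn as a single bond on both sides. At the saddle point, the reacting atoms C3, N5, N4, C8 and O1 form a ring of five atoms. The product `CO[C@H](C)[C@@H:8]1[NH:4][N:5]=[CH:3][O:1]1` holds one new ring, closed by C3-O1 and N4-C8, and its drawing carries no formal charges. C8 is a new stereocentre, bearing O1, N4, its hydrogen and the methoxy-bearing carbon; C3 and N4 each keep one hydrogen, and N5 bears none.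

Counted from the separated molecules; in this class two molecules meet at the saddle point; all at B3LYP-D3(BJ)/def2-SVP in the gas phase, the geometries and harmonic frequencies too. Zero-point energy is what a molecule's vibrations keep at absolute zero; a barrier takes in its change from starting point to saddle point. The barrier goes from 4.1 kcal/mol in electronic energy to 5.9 kcal/mol with zero-point energy: by +1.8 kcal/mol. 39 reactions counted for the class: a median correction of +1.4 kcal/mol, four in five between +0.8 kcal/mol and +1.9 kcal/mol. What to try on a further reaction of the class: add 1.4 kcal/mol, allow a margin of 0.6 kcal/mol; at least four cases in five stayed inside that. Here: 5.5 kcal/mol by the sum, 5.9 kcal/mol by the calculation: 0.4 kcal/mol apart, inside the margin.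

How often such an estimate holds was counted on some computed cases of the class; for further cases it may hold less often.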